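Which groups sit on the reacting atoms of `c1cc(-[c:13]2[c:5]([O:1][CH2:11][CH:7]=[CH2:8])[cH:9][cH:4][cH:2][cH:10]2)co1>>c1cc([C@:13]2([CH2:8][CH:7]=[CH2:11])[C:5](=[O:1])[CH:9]=[CH:4][CH:2]=[CH:10]2)co1`? On the left the ether oxygen O1 stands on ring carbon C5 and holds the allyl chain by its methylene C11, and C8 is the terminal methylene of that chain. Ring carbon C13, the neighbour of C5, carries the furan ring. On the right C13 holds the furan ring and the allyl chain, now joined through C8, and C5 is a carbonyl carbon. C13-C8 forms and O1-C11 breaks.

As drawn, from left to right, this step is a Claisen-type [3,3]-sigmatropic rearrangement of an allyl vinyl or allyl aryl ether, sulfide or amine.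

What should such a step cost? The forecaster reasoned that the six-membered ring would give up its benzene character as C5 became a carbonyl carbon and C13 a tetrahedral centre. The forecaster judged that the furan ring on C13 would add a penalty. It expected a barrier typical of a chair transition state with that penalty on top. The forecaster reasoned that the gain from the carbonyl group and the new carbon-carbon bond would roughly cancel the loss of benzene character and of conjugation between the two rings, and it expected the product to lie just below the ether.

Which energy can test that? Unless something else is named, an energy here is an electronic energy at ωB97M-V/def2-TZVP on geometries from B3LYP-D3(BJ)/def2-SVP in the gas phase, and a barrier is counted from the reactant at its lowest located minimum. The calculation arrives at a barrier of 39.1 kcal/mol in electronic energy above the reactant at its lowest located minimum at ωB97M-V/def2-TZVP//B3LYP-D3(BJ)/def2-SVP in the gas phase. The blind forecast of 33.0 kcal/mol for the barrier in electronic energy above the reactant at its lowest located minimum at ωB97M-V/def2-TZVP//B3LYP-D3(BJ)/def2-SVP in the gas phase lies 6.1 kcal/mol under the calculated value.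

Is a bare electronic energy enough? Zero-point energy is the vibrational energy that a molecule keeps even at absolute zero. With that term included, the saddle point stands at a barrier of 37.3 kcal/mol in electronic energy with zero-point energy above the reactant at its lowest located minimum at ωB97M-V/def2-TZVP//B3LYP-D3(BJ)/def2-SVP in the gas phase. The next kind of energy brings a barrier of 37.0 kcal/mol in enthalpy above the reactant at its lowest located minimum at ωB97M-V/def2-TZVP//B3LYP-D3(BJ)/def2-SVP in the gas phase. Free energy comes out as a barrier of 38.6 kcal/mol in free energy (harmonic, 1 atm) above the reactant at its lowest located minimum at ωB97M-V/def2-TZVP//B3LYP-D3(BJ)/def2-SVP in the gas phase. Going from electronic energy to free energy (harmonic, 1 atm) at B3LYP-D3(BJ)/def2-SVP in the gas phase moves the barrier, counted from the reactant at its lowest located minimum, by 0.5 kcal/mol, which counts as about the same.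

What of the low modes? Their other treatment gives a barrier of 37.9 kcal/mol in free energy (low modes after Grimme, 1 atm) above the reactant at its lowest located minimum at ωB97M-V/def2-TZVP//B3LYP-D3(BJ)/def2-SVP in the gas phase. And the standard state? The other choice gives a barrier of 38.6 kcal/mol in free energy (harmonic, 1 M) above the reactant at its lowest located minimum at ωB97M-V/def2-TZVP//B3LYP-D3(BJ)/def2-SVP in the gas phase and a barrier of 37.9 kcal/mol in free energy (low modes after Grimme, 1 M) above the reactant at its lowest located minimum at ωB97M-V/def2-TZVP//B3LYP-D3(BJ)/def2-SVP in the gas phase.

Where does the count start? The minimum at the reactant end of the path is a starting point of its own, and from it the calculation has a barrier of 37.7 kcal/mol in electronic energy above the minimum at the reactant end of the path at ωB97M-V/def2-TZVP//B3LYP-D3(BJ)/def2-SVP in the gas phase.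

Where does the step lead? The path closes on a 13.1 kcal/mol reaction energy in electronic energy between the minima at the two ends of the path at ωB97M-V/def2-TZVP//B3LYP-D3(BJ)/def2-SVP in the gas phase. The same two minima give a 16.0 kcal/mol reaction energy in electronic energy between the minima at the two ends of the path at B3LYP-D3(BJ)/def2-SVP in the gas phase. The two sides show an 11.8 kcal/mol reaction energy in electronic energy between the separate, relaxed molecules of the two sides at ωB97M-V/def2-TZVP//B3LYP-D3(BJ)/def2-SVP in the gas phase. The blind forecast of -2.0 kcal/mol for the reaction energy in electronic energy between the separate, relaxed molecules of the two sides at ωB97M-V/def2-TZVP//B3LYP-D3(BJ)/def2-SVP in the gas phase lies 13.8 kcal/mol under the calculated value.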